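Bonds to make and break, read off the labels in `CC(=O)[N-:2][N+:8](C)=[CH2:3].COC[C:6]#[CH:5]>>COC[C:6]1=[CH:5][CH2:3][N:8](C)[N:2]1C(C)=O`: C3-C5 forms and N2-C6 forms, while C3-N8 drops to a single bond and C5-C6 drops to a double bond, and no bond breaks as drawn. The partner that supplies C3 and N2 is a neutral molecule with two formal charges. C3 is a bare methylene end, double-bonded to N8. N8 carries the positive charge and a methyl group, and it is joined to N2, which carries the negative charge and an acetyl group. That acetyl group is bound through its carbonyl carbon, so N2 stands directly beside a carbon-oxygen double bond. The other partner is an alkyne with a triple bond between C5 and C6. C5 is the terminal carbon and bears one hydrogen, and C6 bears a methoxymethyl group, whose methylene carbon stands between C6 and the ether oxygen. The product carries one new ring of five atoms. In it C3 bears C5 and has a single bond to N8, C6 bears N2, and N2 and N8 have lost their formal charges.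

The numbers of 42 reactions of our own computing, each, as drawn, a 1,3-dipolar cycloaddition of an azomethine imine to an alkyne, stand together on a card (a summary in numbers, counted over reactions of one class) of this reaction's class; without exception they pair an azomethine imine with a terminal alkyne; of each the card counts the path that bonds the substituted carbon of the alkyne to the nitrogen end of the dipole. Energies are electronic energies at ωB97M-V/def2-TZVP//B3LYP-D3(BJ)/def2-SVP in the gas phase; a barrier counts from the separated molecules. The barriers on the card centre on a median of 9.9 kcal/mol and, for eight of ten, stay between 4.4 kcal/mol and 13.3 kcal/mol. For a member left out, the estimate by the others' median lies 2.7 kcal/mol from its calculated barrier on the mean; it comes within two kcal/mol for 43% of the members. Left out in its turn, this reaction is given 9.9 kcal/mol. 11.8 kcal/mol is the barrier from this reaction's own calculation. This reaction's barrier falls inside the span of eight of ten of the card's barriers. By 1.9 kcal/mol the estimate is too low: a miss smaller than the card's mean error, 2.7 kcal/mol. At the saddle point, eight of ten of the card's reactions show C3-C5 at 2.05 Å to 2.28 Å; estimate 2.15 Å, calculation 2.16 Å; eight of ten of the card's reactions show N2-C6 at 2.39 Å to 2.62 Å; estimate 2.50 Å, calculation 2.42 Å.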